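Student: How high is the barrier of this step, and how far off was a forecast made from the structures alone?

Tutor: Let us start with what the forecaster had in front of it. It could see the structures, the bonds that change, the level, the medium and the question asked, and it could see no number of the calculation. You can stand in the same place. Here is the step as drawn: `C/[N:8]=[C:4](C)/[CH:5]=[C:6](/C=O)[CH3:7]>>C[NH:8]/[C:4](C)=[CH:5]\[C:6](C=O)=[CH2:7]`. As drawn, from left to right, this step is a [1,5] sigmatropic shift of hydrogen from a methyl group, cis to the imine carbon and facing the lone pair of nitrogen, to the nitrogen of a 1-azadiene, giving a dienamine.

Read the left side slowly. H7 sits on the methyl carbon C7, and C7 is bonded to C6, which also bears the aldehyde group. C6 is joined by a double bond to C5, C5 is bonded to C4, and C4 carries a methyl group and a double bond to N8. N8 bears a methyl group of its own. On the right side the former H7 sits on N8. So H7-C7 breaks and H7-N8 forms. Along the chain between them, C7-C6 rises to a double bond, C6-C5 drops to a single bond, C5-C4 rises to a double bond and C4-N8 drops to a single bond.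

Now reason as the forecaster did. It pictured H7 bridging C7 and N8 in a cyclic arrangement. The forecaster reasoned that partial bonding of H7 at both ends would make the climb cost energy. It argued that the carbon skeleton would also have to bend to bring C7 and N8 close. The forecaster thought that the nitrogen and the polar groups should bring the barrier somewhat under that of an all-carbon pentadiene. The forecaster inferred a figure for the barrier from these points. The forecaster expected H7 roughly midway between its partners. It reasoned that H7-N8 would be the shorter of the two distances because an intact nitrogen-hydrogen bond should be shorter than a carbon-hydrogen bond. The forecaster mistakenly took the amino group to be conjugated through both double bonds to the aldehyde, which is in fact cross-conjugated at C6, and judged from this that the step should be close to thermoneutral. It concluded that the transition state should sit centrally along the path.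

Now we can turn to the calculation, and the energies come in here. Unless something else is named, barriers are counted from the minimum at the reactant end of the path and given in free energy (harmonic, 1 atm), in the gas phase, at ωB97X-D/def2-SVP//B3LYP-D3(BJ)/def2-SVP. Level after level on the same structures (the saddle point and the minima on both sides, from B3LYP-D3(BJ)/def2-SVP), the barrier in free energy (harmonic, 1 atm) above the minimum at the reactant end of the path in the gas phase reads 21.8 kcal/mol at B3LYP-D3(BJ)/def2-SVP, 25.1 kcal/mol at M06-2X/6-311+G(d,p), 25.3 kcal/mol at M06-2X/def2-TZVP, 25.1 kcal/mol at ωB97X-D/6-311+G(d,p) and 23.6 kcal/mol at ωB97X-D/def2-SVP. The blind forecast of 32.0 kcal/mol for the barrier in free energy (harmonic, 1 atm) above the minimum at the reactant end of the path at ωB97X-D/def2-SVP//B3LYP-D3(BJ)/def2-SVP in the gas phase came out 8.4 kcal/mol too high.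

The step as a whole comes with a 1.8 kcal/mol reaction energy at ωB97X-D/def2-SVP//B3LYP-D3(BJ)/def2-SVP in the gas phase, in free energy (harmonic, 1 atm), between the minima at the two ends of the path. The barrier, counted from the reactant at its lowest located minimum, moves by 0.2 kcal/mol on the way from the gas phase into the SMD (solvation model based on density) continuum model of toluene, at B3LYP-D3(BJ)/def2-SVP, in electronic energy: the two values count as about the same. The barrier, counted from the reactant at its lowest located minimum, moves by 0.6 kcal/mol on the way from the gas phase into the SMD (solvation model based on density) continuum model of acetonitrile, at B3LYP-D3(BJ)/def2-SVP, in electronic energy: the two values count as about the same. The path has a single stage.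

Let us follow H7 along that path. The migrating hydrogen begins on C7, with an H7-C7 distance of 1.10 Å at the reactant end of the path. Next comes an H7-C7 distance of 1.38 Å at the transition state, and the forecast of 1.40 Å for H7-C7 came out 0.02 Å too long, which counts as a hit. On the nitrogen side stands an H7-N8 distance of 1.33 Å, and the forecast of 1.33 Å for H7-N8 came out exactly right, which counts as a hit. H7 comes to rest with an H7-N8 distance of 1.01 Å at the product end of the path.

Distances are one measure, and bond orders are another. Bond orders are Wiberg bond orders in the IAO basis and charges are IAO charges, at B3LYP-D3(BJ)/def2-SVP. The two bonds to H7 show an H7-N8 bond order of 0.43 at the transition state and an H7-C7 bond order of 0.46. The chain between them has a C7-C6 bond order of 1.28 and a C5-C4 bond order of 1.29. Its other two bonds show a C6-C5 bond order of 1.46 and a C4-N8 bond order of 1.52. H7 itself carries 0.16 e on H7 at the reactant end of the path and then 0.21 e on H7 at the transition state. N8 has -0.28 e on N8 at the reactant end of the path and then -0.26 e on N8 at the transition state. H7-N8 stands at 48% of its change in bond order, and H7-C7 stands at 52% of its change in bond order. On average the two forming and breaking bonds stand at 50% of their change in bond order. As for the location of the saddle point on the path, the blind forecast that the transition state would be central holds: the saddle point is central.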